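Question: for the rearrangement `C=[CH:9][C:8](=O)N/[C:3](N)=[CH:1]/N>>C=[CH:9][CH:1](N)[C:3]1(N)N[C:8]1=O`, how high is the barrier, how long are the two new bonds at the saddle point, and where on the path does that saddle point lie?

The forecaster could see the two drawn structures, the labels of the reacting atoms and the bonds that change. It could see no energy, no optimised geometry and no bond order. The drawings say this. In the reactant `C=[CH:9][C:8](=O)N/[C:3](N)=[CH:1]/N` the carbonyl carbon C8 carries the vinyl carbon C9 and is joined through a nitrogen to C3. C3 bears an amino group and is doubly bonded to C1, which bears an amino group of its own. In the product `C=[CH:9][CH:1](N)[C:3]1(N)N[C:8]1=O` C8, C3 and that nitrogen make up a ring of three atoms, and C9 stands on C1. So C8-C3 forms, C1-C9 forms and C8-C9 breaks, while C3-C1 drops to a single bond.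

The forecaster reasoned that C1 could attack the migrating vinyl carbon because of the amino group on it and the nitrogen on C3, but was mistaken in the first reason, since an amino group on a double bond makes the far carbon nucleophilic rather than its own. It thought that a carbonyl carbon would not readily give up a carbon substituent, and that the small ring would be costly. The forecaster argued that the amino groups might help, but that they could not make up for the cost of the ring or for the lost amide conjugation. The product was therefore expected to lie above the reactant, and the barrier was expected to be high. The forecaster inferred that the transition state should look like the product, with both new bonds developed. It guessed that C8-C3 would be the shorter of the two new bonds because ring closure should be advanced.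

Now the calculation, beginning with geometry. In the optimised structures the reacting atoms C8, C3, C1 and C9 form a ring of four atoms at the saddle point, and the path runs in one stage. The ring-closing contact appears as C8-C3 measuring 1.52 Å at the transition state, to be set beside C8-C3 measuring 1.49 Å at the product end of the path. On this distance, the blind forecast of 1.90 Å for C8-C3 at the transition state came out 0.38 Å too long. The bond that receives the vinyl carbon is found as C1-C9 measuring 2.03 Å, against C1-C9 measuring 1.51 Å at the product end of the path. The blind forecast of 2.10 Å for C1-C9 at the transition state came out 0.07 Å too long, which counts as a hit. The bond that gives the vinyl carbon up has C8-C9 measuring 1.82 Å, starting from C8-C9 measuring 1.50 Å at the reactant end of the path.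

How far has each bond come? A convention is needed here: by bond order is meant the Wiberg bond order in the IAO basis, by charge the IAO charge, at B3LYP-D3(BJ)/def2-SVP. For the ring closure, C8-C3 has made 87% of its change in bond order at the transition state. For the migration, C1-C9 has made 43% of its change in bond order, and C8-C9 has made 46% of its change in bond order. The former double bond shows a bond order of 0.99 for C3-C1. As for the sequence, along the path C8-C3 changes before C1-C9, and along the path C8-C3 changes before C8-C9. The computed measure of evenness is a synchronicity of 0.76 at the transition state, and on average the three forming and breaking bonds stand at 59% of their change in bond order at the transition state. Regarding the place of the saddle point on the path, the blind forecast that the transition state would be late does not hold: the saddle point is central.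

The charges on the migrating pair can be read in pairs. The vinyl carbon is C9 with a charge of -0.17 e at the reactant end of the path and C9 with a charge of -0.23 e at the transition state. Its new partner is C1 with a charge of -0.05 e at the reactant end of the path and C1 with a charge of 0.08 e at the transition state.

Last come the energies, and their convention applies throughout: barriers are counted from the minimum at the reactant end of the path; unless something else is named they are given in electronic energy, in the gas phase, at M06-2X/def2-TZVP//B3LYP-D3(BJ)/def2-SVP. Between the two minima the calculation finds a reaction energy of 31.1 kcal/mol in electronic energy between the minima at the two ends of the path at M06-2X/def2-TZVP//B3LYP-D3(BJ)/def2-SVP in the gas phase. For the climb to the saddle point, the geometry level itself yields a barrier of 96.4 kcal/mol in electronic energy above the minimum at the reactant end of the path at B3LYP-D3(BJ)/def2-SVP in the gas phase. A second functional returns a barrier of 96.8 kcal/mol in electronic energy above the minimum at the reactant end of the path at ωB97M-V/def2-TZVP//B3LYP-D3(BJ)/def2-SVP in the gas phase. The reference value is a barrier of 96.6 kcal/mol in electronic energy above the minimum at the reactant end of the path at M06-2X/def2-TZVP//B3LYP-D3(BJ)/def2-SVP in the gas phase. The blind forecast of 52.0 kcal/mol for the barrier in electronic energy above the minimum at the reactant end of the path at M06-2X/def2-TZVP//B3LYP-D3(BJ)/def2-SVP in the gas phase came out 44.6 kcal/mol too low.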